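The partner common to both reactions is `[S-:6][N+:1]#[C:3]c1ccccc1`: C3 carries a phenyl ring and a triple bond to N1, and N1 carries the terminal sulfur S6, with a positive formal charge on N1 and a negative one on S6. The alkene is what changes. In the cyclopropyl member, drawn as `c1ccc([C:3]#[N+:1][S-:6])cc1.C1CC1[CH:7]=[CH2:2]>>c1ccc([C:3]2=[N:1][S:6][CH2:2][C@H:7]2C2CC2)cc1`, the alkene is `[CH2:2]=[CH:7]C1CC1`; in the 3-fluorophenyl member it is `[CH2:2]=[CH:7]c1cccc(F)c1`. The varied group sits directly on C7, an atom that gains a bond, and C2 is a methylene end in both alkenes. C3-C7 and S6-C2 are the two new bonds, C7-C2 drops to a single bond, and the triple bond C3-N1 ends up drawn double in the ring that closes.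

The forecaster reasoned that an aryl ring would lower the empty orbital of the alkene and spread the charge building up at C7. It thought the meta fluorine should lower that orbital further. The forecaster judged cyclopropyl a weaker conjugating group that would act mainly as a donor. It assumed that lost conjugation and the size of the aryl ring would cost less than the electronic gain. The forecaster concluded that the 3-fluorophenyl member would have the lower barrier; it guessed the size of the gap as well.

Unless the sentence names something else, read every energy as electronic energy at ωB97M-V/def2-TZVP on geometries from B3LYP-D3(BJ)/def2-SVP in the gas phase and every barrier as measured from the separated molecules. The blind forecast that the 3-fluorophenyl member would have the lower barrier holds: the barrier in electronic energy above the separated molecules at ωB97M-V/def2-TZVP//B3LYP-D3(BJ)/def2-SVP in the gas phase for the cyclopropyl member, 10.8 kcal/mol, is higher than that for the 3-fluorophenyl member, 5.2 kcal/mol. On the gap, the blind forecast of 2.0 kcal/mol for the gap by which the 3-fluorophenyl member would lie below the other, both barriers taken in electronic energy above the separated molecules at ωB97M-V/def2-TZVP//B3LYP-D3(BJ)/def2-SVP in the gas phase, came out 3.6 kcal/mol too small. Stated from one member to the other, the barrier in electronic energy above the separated molecules at ωB97M-V/def2-TZVP//B3LYP-D3(BJ)/def2-SVP in the gas phase of the 3-fluorophenyl member lies 5.6 kcal/mol below that of the cyclopropyl member. A second pair of barrier values comes with the geometries themselves: the barrier in electronic energy above the separated molecules at B3LYP-D3(BJ)/def2-SVP in the gas phase for the 3-fluorophenyl member, 2.2 kcal/mol, is lower than that for the cyclopropyl member, 7.0 kcal/mol.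

Now the two transition states, one forming bond at a time. The bond orders are of Wiberg's kind, in the IAO basis and the charges are IAO charges, at B3LYP-D3(BJ)/def2-SVP. The group stands on C7, and the bond to ask about next is C3-C7. For that bond and one further quantity, the two members are about the same in the C3-C7 distance and the charge on C2, all at the transition state. The other new bond runs from the methylene end to sulfur: S6-C2 at the transition state of the cyclopropyl member, 2.67 Å, is longer than that bond at the transition state of the 3-fluorophenyl member, 2.52 Å. Within the first member, at the transition state of the cyclopropyl member, C3-C7 and S6-C2 are about equally far along. The transition state is early in both members. At C3, the atom bearing the phenyl ring, the charge on C3 at the transition state of the 3-fluorophenyl member, 0.13 e, is more positive than that at the transition state of the cyclopropyl member, 0.10 e. The step ends in the ring product: the reaction energy in electronic energy between the separate, relaxed molecules of the two sides at ωB97M-V/def2-TZVP//B3LYP-D3(BJ)/def2-SVP in the gas phase for the cyclopropyl member, -50.6 kcal/mol, and that for the 3-fluorophenyl member, -50.9 kcal/mol, are about the same.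

Does the S6-C2 distance at the transition state go along with the barrier here?

In this pair the lower barrier in electronic energy above the separated molecules at ωB97M-V/def2-TZVP//B3LYP-D3(BJ)/def2-SVP in the gas phase goes with the shorter S6-C2 distance at the transition state.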